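`[Cl:8][C:9][Cl:7].CC(C)(C1CC1)[C:4]#[CH:2]`

C9 carries two chlorines and nothing else. C2 is the end of the triple bond and bears the hydrogen. C4 is the other alkyne carbon, and next to it sits a quaternary carbon with two methyl groups and a cyclopropyl group. The step as drawn: `[Cl:8][C:9][Cl:7].CC(C)(C1CC1)[C:4]#[CH:2]>>CC(C)(C1CC1)[C:4]1=[CH:2][C@@:9]1([Cl:8])[Cl:7]`. The step drawn here, read from left to right, is an addition of a singlet carbene to an alkyne (a cyclopropene forms). C9-C2 and C9-C4 form, so a three-membered ring closes on C9, and C2-C4 drops to a double bond.

How hard should that be from the structures alone? The forecaster reasoned that a triple bond would be a poorer partner for the carbene than a double bond. It thought the pi bond would be stronger and the ring with its double bond costlier, and it expected a real barrier from that. The forecaster judged that the group next to C4 would add a small cost to that barrier. The forecaster argued that making two new carbon-carbon bonds from a high-energy carbene and one pi bond should release a great deal of energy. It reasoned that the new ring would pay back a good deal of that gain.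

Time for the energies: what follows is electronic energy at ωB97M-V/def2-TZVP on geometries from B3LYP-D3(BJ)/def2-SVP in the gas phase wherever nothing else is named, with each barrier counted from the separated molecules. At the saddle point the calculation gives a barrier in electronic energy above the separated molecules at ωB97M-V/def2-TZVP//B3LYP-D3(BJ)/def2-SVP in the gas phase that comes to 3.2 kcal/mol. The blind forecast of 7.0 kcal/mol for the barrier in electronic energy above the separated molecules at ωB97M-V/def2-TZVP//B3LYP-D3(BJ)/def2-SVP in the gas phase was 3.8 kcal/mol too high.

That was the bare electronic energy, so now I go through the other kinds one at a time. Zero-point energy brings a barrier in electronic energy with zero-point energy above the separated molecules at ωB97M-V/def2-TZVP//B3LYP-D3(BJ)/def2-SVP in the gas phase that comes to 3.7 kcal/mol. Enthalpy brings a barrier in enthalpy above the separated molecules at ωB97M-V/def2-TZVP//B3LYP-D3(BJ)/def2-SVP in the gas phase that comes to 3.6 kcal/mol. Free energy comes next, with a barrier in free energy (harmonic, 1 atm) above the separated molecules at ωB97M-V/def2-TZVP//B3LYP-D3(BJ)/def2-SVP in the gas phase that comes to 15.1 kcal/mol. Going from electronic energy to free energy (harmonic, 1 atm) at B3LYP-D3(BJ)/def2-SVP in the gas phase raises the barrier, counted from the separated molecules, by 11.9 kcal/mol.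

Grimme's treatment of low modes places each vibration's entropy between that of a harmonic oscillator and that of a free rotor, closer to the rotor the softer the vibration, while zero-point energy and enthalpy stay harmonic. With that treatment the calculation has a barrier in free energy (low modes after Grimme, 1 atm) above the separated molecules at ωB97M-V/def2-TZVP//B3LYP-D3(BJ)/def2-SVP in the gas phase that comes to 16.1 kcal/mol. The standard state is the last thing to change. The harmonic route then leads to a barrier in free energy (harmonic, 1 M) above the separated molecules at ωB97M-V/def2-TZVP//B3LYP-D3(BJ)/def2-SVP in the gas phase that comes to 13.2 kcal/mol, and the Grimme route leads to a barrier in free energy (low modes after Grimme, 1 M) above the separated molecules at ωB97M-V/def2-TZVP//B3LYP-D3(BJ)/def2-SVP in the gas phase that comes to 14.2 kcal/mol.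

Now where the step leads. The path closes with a reaction energy in electronic energy between the minima at the two ends of the path at ωB97M-V/def2-TZVP//B3LYP-D3(BJ)/def2-SVP in the gas phase that comes to -63.9 kcal/mol. It also carries a reaction energy in electronic energy between the minima at the two ends of the path at B3LYP-D3(BJ)/def2-SVP in the gas phase that comes to -68.3 kcal/mol. The calculation also holds a reaction energy in electronic energy between the separate, relaxed molecules of the two sides at ωB97M-V/def2-TZVP//B3LYP-D3(BJ)/def2-SVP in the gas phase that comes to -67.3 kcal/mol. The blind forecast of -40.0 kcal/mol for the reaction energy in electronic energy between the separate, relaxed molecules of the two sides at ωB97M-V/def2-TZVP//B3LYP-D3(BJ)/def2-SVP in the gas phase was 27.3 kcal/mol too high.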